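The reacting atoms of `C[CH:5]1[C:9](=O)[N:8]1[C:6](N)=O>>C[CH:5]([C:6](N)=O)[N:8]=[C:9]=O` carry a methyl group and a hydrogen on C5, a carbonyl oxygen on C9, and on N8 a carbamoyl group, which is C6 with its amino group and its oxygen.

Sorted by what happens to the bonds, this step stands with steps that start from one molecule, from two public data sets, recomputed alike, in which likewise a carbon-carbon bond forms, a carbon-carbon bond breaks, a carbon-nitrogen bond breaks and a carbon-nitrogen single bond becomes a double bond.

The sorting looks at the changing bonds and at which of them share an atom, at nothing beyond in the molecule; the members hold up to 10 non-hydrogen atoms.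

What is the reactant? It is an aziridinone: C5, C9 and N8 make up a three-membered ring, with C9 as the carbonyl carbon of the ring and N8 as its amide nitrogen. The carbamoyl group stands outside the ring.

Which bonds change? C5-C9 breaks, and this opens the ring. N8-C6 breaks, and this parts the carbamoyl group from the nitrogen. C5-C6 forms, and N8-C9 rises to a double bond. At the saddle point the reacting atoms C5, C6, N8 and C9 form a ring of four atoms.

What is new in the product? It is an open chain with an isocyanate group. C5 now bears the carbamoyl group through the new C5-C6 bond, N8 bears C5 and C9, and C9 bears N8 and its oxygen, each by a double bond.

The geometries come from B3LYP-D3(BJ)/def2-SVP; the barriers, electronic energies in the gas phase, count from the minimum at the reactant end of the path.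

This step's barrier is 61.1 kcal/mol at M06-2X/def2-TZVP and 60.4 kcal/mol at ωB97M-V/def2-TZVP: it moves by -0.7 kcal/mol.

Of its class 162 steps are computed alike: for them that move has a median of -0.3 kcal/mol, and eight of ten lie between -1.4 kcal/mol and +1.0 kcal/mol: this step lies inside that span.

The class's median move is small, -0.3 kcal/mol, so it is the allowance that counts; for a next step computed alike expect the barrier at ωB97M-V/def2-TZVP within 1.3 kcal/mol of its barrier at M06-2X/def2-TZVP plus the class's median: of the steps counted, eight of ten or more bear that out.

Left as it stands, this step's 61.1 kcal/mol at M06-2X/def2-TZVP lies 0.7 kcal/mol from its barrier at ωB97M-V/def2-TZVP; the class's median added gives a sum of 60.8 kcal/mol, 0.4 kcal/mol away: within the allowance.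

This step belongs to the 162 steps counted.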